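`C[C:9]#[N+:1][O-:5].CO[C:6]1=[CH:4]CCCC1=O`

As drawn, both reactions join the same nitrile oxide, `CC#[N+][O-]`, to a six-membered ring ketone with a ring double bond between C6 and C4. The ring partner is `COC1=CCCCC1=O` in the methoxy member and `CC1=CCCCC1=O` in the methyl member. With labels, the methoxy member is `C[C:9]#[N+:1][O-:5].CO[C:6]1=[CH:4]CCCC1=O>>CO[C@@:6]12C(=O)CCC[C@@H:4]1[O:5][N:1]=[C:9]2C`. Two bonds form, C9-C6 and O5-C4, while C6-C4 drops to a single bond and C9-N1 drops from a triple to a double bond. The group that varies sits on C6, an atom that gains a bond, and C6 is also joined to the carbonyl carbon of the ring. C4 carries a hydrogen.

The forecaster judged that the distinction between the two groups would be electronic. In the methyl member it expected the polarization from the carbonyl to suit the dipole well, with the dipole oxygen going to an electron-poor C4 and the dipole carbon going to C6. The forecaster reasoned that a methoxy lone pair on C6 would stabilize the alkene through what it mistook for push-pull conjugation with the carbonyl; both groups sit on C6, so they are only cross-conjugated. It reasoned that this donor would also oppose the pull of the carbonyl at C4 and would raise the empty orbital of the alkene. The frontier orbitals should then engage the dipole less cleanly in either direction. The methoxy lone pairs might add a mild repulsion near the incoming dipole. Enol-ether stabilization would be lost as C6 turns tetrahedral, a further penalty expected for the methoxy member alone. The forecaster concluded that the methyl member would have the lower barrier and guessed the size of the gap.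

Energies are given in electronic energy at ωB97M-V/def2-TZVP//B3LYP-D3(BJ)/def2-SVP in the gas phase, unless something else is named, and a barrier is counted from the separated molecules. The blind forecast that the methyl member would have the lower barrier holds: the barrier in electronic energy above the separated molecules at ωB97M-V/def2-TZVP//B3LYP-D3(BJ)/def2-SVP in the gas phase for the methyl member, 10.6 kcal/mol, is lower than that for the methoxy member, 12.5 kcal/mol. Set as one difference, the barrier in electronic energy above the separated molecules at ωB97M-V/def2-TZVP//B3LYP-D3(BJ)/def2-SVP in the gas phase of the methoxy member lies 1.9 kcal/mol above that of the methyl member. The blind forecast of 2.0 kcal/mol for the gap by which the methyl member would lie below the other, both barriers taken in electronic energy above the separated molecules at ωB97M-V/def2-TZVP//B3LYP-D3(BJ)/def2-SVP in the gas phase, came out 0.1 kcal/mol too large, which counts as a hit.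

Now the transition states. At each one the reacting atoms form a ring of five atoms. The varied group stands on C6. The next bond to ask about is C9-C6. C9-C6 at the transition state of the methoxy member, 2.18 Å, is shorter than that bond at the transition state of the methyl member, 2.24 Å. The partner bond is O5-C4, at the other end of the former double bond. Bond orders are Wiberg bond orders in the IAO basis, at B3LYP-D3(BJ)/def2-SVP. The two members are about the same in the O5-C4 distance, the share of its change in bond order that C9-C6 has made and the share of its change in bond order that O5-C4 has made, all at the transition state. Within each member, the two forming bonds can now be set against each other. O5-C4 and C9-C6 are about equally far along at the transition state of the methoxy member, and at the transition state of the methyl member, O5-C4 and C9-C6 are about equally far along. The transition state is early in both members.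

The step ends at `CO[C@@]12C(=O)CCC[C@@H]1ON=C2C` and `CC1=NO[C@H]2CCCC(=O)[C@@]12C`, each with a new ring of five atoms fused to the six-membered ring. The reaction energy in electronic energy between the separate, relaxed molecules of the two sides at ωB97M-V/def2-TZVP//B3LYP-D3(BJ)/def2-SVP in the gas phase for the methyl member, -44.2 kcal/mol, is lower than that for the methoxy member, -42.2 kcal/mol. Last, the barrier in electronic energy above the separated molecules at B3LYP-D3(BJ)/def2-SVP in the gas phase for the methyl member, 6.5 kcal/mol, is lower than that for the methoxy member, 8.4 kcal/mol.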